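The forecaster could see the structures of this step and the bonds that change, and it saw no number of the calculation. The reaction as drawn is `FC(F)(F)c1nc(Nc2c(Cl)cc(Cl)cc2Cl)sc1CNc1nnsc1[S@@:9]([CH2:8][CH:2]=[CH2:4])=[O:5]>>[O:5]([S:9]c1snnc1NCc1sc(Nc2c(cc(Cl)cc2Cl)Cl)nc1C(F)(F)F)[CH2:4][CH:2]=[CH2:8]`. The drawing shows a [2,3]-sigmatropic shift of an allyl sulfoxide. In the reactant S9 carries O5, the allyl chain through C8, and a carbon of a thiadiazole ring. The neighbouring ring carbon bears an amino group, and a methylene links that group to a thiazole ring with a trifluoromethyl group and a trichlorophenylamino group. Across the step C4-O5 forms and C8-S9 breaks, while C4-C2 and S9-O5 become single bonds and C2-C8 becomes a double bond. In the product O5 stands between S9 and C4. Two things remain to be estimated from these drawings: how high the barrier is, and how long the two bonds are at the transition state.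

The forecaster judged the allylic carbon-sulfur bond weak and the sulfinyl oxygen a good internal nucleophile. The electron-poor thiadiazole ring should help the carbon-sulfur bond to loosen and should trim the barrier slightly. The neighbouring amino hydrogen could bind the sulfinyl oxygen in the reactant, and that contact should make the oxygen less available. The forecaster concluded that the two effects would roughly cancel and that the contact would win by a small margin. For the breaking bond the forecaster expected a clear stretch, since long bonds to sulfur should be soft. The forming bond should lie above its final length, and it should be within bonding range.

The structures and energies are those of a neural network potential named OrbMol v2. The measure is gas-phase electronic energy, from the path's first minimum, unless noted. The energy balance of the step is a -1.0 kcal/mol reaction energy from the first minimum to the last. The step faces a barrier that comes to 26.2 kcal/mol. The blind guess of 22.0 kcal/mol for the barrier came out 4.2 kcal/mol too low. The path was traced from one starting conformer.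

Bond orders are Wiberg's, computed with GFN2-xTB. The saddle point shows S9-O5 with a bond order of 1.60 at the saddle, C2-C8 with a bond order of 1.46 and C4-C2 with a bond order of 1.50. The two bonds drawn as made and broken appear there as C4-O5 with a bond order of 0.28 and C8-S9 with a bond order of 0.39.

Now the distances. The product has C4-O5 measuring 1.44 Å at the product end of the path. The optimised saddle point has a C4-O5 length of 2.07 Å in the transition state. The forecast of 2.10 Å for C4-O5 ended up 0.03 Å too long. On the sulfur side, the reactant has C8-S9 measuring 1.83 Å at the path's start. The saddle point has a C8-S9 distance of 2.41 Å in the transition structure. The guess of 2.35 Å for C8-S9 was 0.06 Å too short. The potential was built to copy ωB97M-V in def2-TZVPD. The energy of the saddle point was lowered by three tenths of a kcal/mol, a correction fitted to DFT on similar steps. The gas-phase reaction energy does not settle the direction: in solution an allylic sulfoxide is usually more stable than its sulfenate, though less so with an electron-poor ring on sulfur.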